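How high is the barrier for the step drawn here, and what shape does the complex take on the way over it? The drawing comes first: `[Pd+:1](<-[OH:2][B-:4](O)([c:3]1ccc(F)cc1)O)([c:5]1nc2c(c(=O)n(c(n2C)=O)CCCC(OCC)=O)n1C)<-[P:6](C(C)(C)C)(C(C)(C)C)C(C)(C)C>>[Pd:1]([c:5]1nc2c(n1C)c(=O)n(CCCC(=O)OCC)c(n2C)=O)(<-[OH:2][B:4](O)O)(<-[P:6](C(C)(C)C)(C(C)(C)C)C(C)(C)C)[c:3]1ccc(cc1)F`

The energies and coordinates were obtained with OrbMol v2, a neural network potential.

The start is a cationic palladium centre paired with a borate, with the positive charge on Pd1 and the negative charge on B4. Three groups are drawn on the metal. One is a xanthine ring system attached through C5, with methyl groups on two of its nitrogens and a chain ending in an ethyl ester on a third. Another is a hydroxy oxygen, O2, which also carries B4 and links the metal to boron. Pd1 carries tri-tert-butylphosphine through P6. Boron holds four groups: O2, two further hydroxy groups, and a para-fluorophenyl ring through C3.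

What happens here is an aryl transfer from boron to palladium (a transmetalation).

The fluorophenyl ring is the group in motion, while the xanthine ring system stays in place. Pd1-C3 forms and C3-B4 breaks. In the end structure both metal and boron are drawn without charge.

The drawing leaves three questions open. Where does C3 sit before the step? How are the groups arranged around the metal? What happens to the geometry at boron?

C3 already touches Pd1 at the start, though the drawing shows no bond between the two. Pd1-C3 passes from 2.34 Å before the step to 2.14 Å at the transition state and to 2.03 Å after the step. C3-B4 goes from 1.65 Å before the step to 2.00 Å at the saddle. Before the step the angle Pd1-C3-B4 is 84°, at the transition state 77°.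

Turning to the metal, around Pd1, C3 faces P6 and O2 faces C5 at the saddle. The angle P6-Pd1-C3 is 175° at the transition state and 177° after the step. Pd1-O2 goes from 2.13 Å before the step to 2.17 Å at the saddle point. Pd1-C5 is 1.95 Å at all three points.

At boron, the total of the angles between the oxygens at B4 reads 343° at the saddle, against 329° before the step and 360° after the step.

The potential approximates ωB97M-V in def2-TZVPD.

The energies of the three points complete the account.

Gas-phase electronic energy is meant, measured from the first minimum.

The saddle point gives the step a barrier of 10.0 kcal/mol.

The path was traced from a single initial conformer.

The same profile gives 13.6 kcal/mol for the reverse step. The step ends 3.6 kcal/mol below its start.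

This account covers the single path drawn above.

No further arrangement of the groups round palladium was computed.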